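`C[C:8]#[N+:6][O-:2].COC(=O)[C:1]1=[CH:7]CCC1=O`

The ring in which the bonds change has five atoms: C8, N6 and O2 come from one molecule, C1 and C7 from the other. The three-atom unit belongs to `C[C:8]#[N+:6][O-:2]`. In this molecule C8 carries a methyl group and is joined to N6 by a triple bond; N6 bears a positive formal charge, and O2, its other neighbour, bears a negative one.

The second molecule is `COC(=O)[C:1]1=[CH:7]CCC1=O`. Its carbocycle has five ring atoms, one of them a ketone carbon, and contains one carbon-carbon double bond. C1 and C7 are the two carbons of that double bond. C1 is bonded directly to the ketone carbon and also carries a methyl ester group. C7 carries one hydrogen and is bonded to a ring methylene, and a second methylene links that one to the ketone carbon.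

Two bonds form: C8-C7 joins the methyl-bearing carbon to the hydrogen-bearing ring carbon, and O2-C1 joins the oxygen to the ester-bearing ring carbon. In the same step, C8-N6 goes from a triple to a double bond and C7-C1 drops to a single bond.

The product is `COC(=O)[C@:1]12C(=O)CC[C@H:7]1[C:8](C)=[N:6][O:2]2`. Its new ring runs from C1 through O2, N6, C8 and C7 back to C1, and it shares the link between C1 and C7 with the original carbocycle. The methyl group stays on C8, which is now bonded to C7 as well as to N6. The ester group stays on C1, which now has four non-hydrogen neighbours: O2, C7, the ketone carbon and the ester carbon. The ketone remains next to C1. C7 keeps its hydrogen and its ring methylene. O2 is bonded to N6 and C1, and the product as drawn has no formal charges. C1 and C7 are both stereocentres as drawn.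

31 reactions that we have computed ourselves make up a card of this reaction's class: each, as drawn, a 1,3-dipolar cycloaddition of a nitrile oxide to an alkene, each with a path that joins its two ends; all of them pair a nitrile oxide with a cyclic enone, come from parent structures in which the group on the nitrile oxide's carbon and the group on the double-bond carbon beside the carbonyl carbon of the cyclopentenone are varied, and have 13 to 17 non-hydrogen atoms in all. Energies are electronic energies at ωB97M-V/def2-TZVP//B3LYP-D3(BJ)/def2-SVP in the gas phase; a barrier counts from the separated molecules. On the card the middle eight tenths of the barriers run from 7.8 kcal/mol to 14.8 kcal/mol, around a median of 11.9 kcal/mol. As an estimate for a member left out, the median of the others has a mean absolute error of 2.2 kcal/mol; for 58% of the members it lies within two kcal/mol. Made without this reaction, the estimate is 11.7 kcal/mol. The barrier from the calculation itself is 11.9 kcal/mol. Against the card's middle eight tenths this barrier lies inside the span. At 0.2 kcal/mol too low, the estimate's miss is smaller than the card's mean error of 2.2 kcal/mol. At the saddle point, C8-C7 measures 2.10 Å to 2.29 Å in eight of ten of the card's reactions, 2.20 Å by the card's estimate and 2.07 Å in the calculation; O2-C1 measures 2.11 Å to 2.58 Å in eight of ten of the card's reactions, 2.36 Å by the card's estimate and 2.42 Å in the calculation. As judged by how far its bonds have changed, the saddle point is early.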